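Notes on `CC(C)[C@@H:9]1[CH2:8][CH:2]=[N:7]1>>CC(C)/[CH:9]=[N:7]\[CH:2]=[CH2:8]`. C8-C9 breaks, C8-C2 rises to a double bond, N7-C9 rises to a double bond, and C2-N7 drops to a single bond. No bond forms between atoms that were apart in the drawing. As drawn, from left to right, this step is a four-electron ring opening of a 1-azetine.

Read the two ends again. The reactant `CC(C)[C@@H:9]1[CH2:8][CH:2]=[N:7]1` is a four-membered ring with one nitrogen in it and an isopropyl group on one ring carbon. In the labels, the isopropyl group stands on C9, which carries one hydrogen and is bonded to C8 and N7. C8 is the ring methylene, between C9 and C2. C2 holds the ring double bond to N7. The product `[CH2:8]=[CH:2]/[N:7]=[CH:9]\C(C)C` is an open chain: C9 is double-bonded to N7, N7 is single-bonded to C2, C2 is double-bonded to C8, and C8 is the methylene end.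

The open questions concern the one saddle point between those two structures. How high is it? From which minimum is that height counted? How far does the number move when the level changes and the geometries stay? And how far when a continuum medium comes in?

The convention comes first: barriers are counted from the reactant at its lowest located minimum; unless something else is named they are given in electronic energy, in the gas phase, at ωB97M-V/def2-TZVP//B3LYP-D3(BJ)/def2-SVP. For this step the calculation has a barrier in electronic energy above the reactant at its lowest located minimum at ωB97M-V/def2-TZVP//B3LYP-D3(BJ)/def2-SVP in the gas phase that comes to 40.3 kcal/mol.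

A second zero is on hand. The minimum at the reactant end of the path is a starting point of its own, and counting from it gives a barrier in electronic energy above the minimum at the reactant end of the path at ωB97M-V/def2-TZVP//B3LYP-D3(BJ)/def2-SVP in the gas phase that comes to 40.2 kcal/mol.

Now the level of theory. The structures stay as they are, and only the energy evaluation changes. Keeping the structures of the saddle point and of the minima on both sides as B3LYP-D3(BJ)/def2-SVP gave them, the barrier in electronic energy above the reactant at its lowest located minimum in the gas phase is 37.3 kcal/mol at B3LYP-D3(BJ)/def2-SVP, 37.8 kcal/mol at B3LYP/6-31G(d), 35.6 kcal/mol at B3LYP-D3(BJ)/def2-TZVP, 40.7 kcal/mol at PBE0-D3(BJ)/def2-SVP and 40.3 kcal/mol at ωB97M-V/def2-TZVP.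

Each of those can be read against the level of the geometries. Taking them one at a time, going from B3LYP-D3(BJ)/def2-SVP to B3LYP/6-31G(d)//B3LYP-D3(BJ)/def2-SVP, in electronic energy in the gas phase, moves the barrier, counted from the reactant at its lowest located minimum, by 0.5 kcal/mol, which counts as about the same. Next, going from B3LYP-D3(BJ)/def2-SVP to B3LYP-D3(BJ)/def2-TZVP//B3LYP-D3(BJ)/def2-SVP, in electronic energy in the gas phase, lowers the barrier, counted from the reactant at its lowest located minimum, by 1.7 kcal/mol. Then, going from B3LYP-D3(BJ)/def2-SVP to PBE0-D3(BJ)/def2-SVP//B3LYP-D3(BJ)/def2-SVP, in electronic energy in the gas phase, raises the barrier, counted from the reactant at its lowest located minimum, by 3.4 kcal/mol.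

Last comes the continuum around the molecule. For the first solvent, going from the gas phase to a conductor-like polarizable continuum model of acetonitrile at B3LYP-D3(BJ)/def2-SVP, in electronic energy, moves the barrier, counted from the reactant at its lowest located minimum, by 0.3 kcal/mol, which counts as about the same. The second solvent appears under two models. With the first of them, going from the gas phase to a conductor-like polarizable continuum model of toluene at B3LYP-D3(BJ)/def2-SVP, in electronic energy, moves the barrier, counted from the reactant at its lowest located minimum, by 0.1 kcal/mol, which counts as about the same. With the second, going from the gas phase to the SMD (solvation model based on density) continuum model of toluene at B3LYP-D3(BJ)/def2-SVP, in electronic energy, moves the barrier, counted from the reactant at its lowest located minimum, by 0.8 kcal/mol, which counts as about the same.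

That leaves where the step leads, from the ring to the open chain. The step has a reaction energy in electronic energy between the minima at the two ends of the path at B3LYP-D3(BJ)/def2-SVP in the gas phase that comes to -5.7 kcal/mol. The same step has a reaction energy in electronic energy between the minima at the two ends of the path at ωB97M-V/def2-TZVP//B3LYP-D3(BJ)/def2-SVP in the gas phase that comes to -1.5 kcal/mol.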